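The two dienes `[CH2:1]=[CH:8][C:5](=[CH2:7])Br` and `[CH2:1]=[CH:8][C:5](=[CH2:7])C` share a chain of four carbons and differ in the one group on C5: a bromine atom in the bromo member, a methyl group in the methyl member. Their partner in both cases is the imine `C/[N:3]=[CH:2]/C1CC1`, with a methyl group on N3 and a cyclopropyl group on C2. Drawn out for the bromo member, the reaction is `Br[C:5]([CH:8]=[CH2:1])=[CH2:7].C/[N:3]=[CH:2]/C1CC1>>C[N:3]1[CH2:7][C:5](Br)=[CH:8][CH2:1][C@H:2]1C1CC1`. C1-C2 and C7-N3 form, and a ring of six atoms closes. Both members are taken on the exo path. C5 itself takes on no new bond. It stands next to C7, one of the two carbons of the diene that do.

What should the group on C5 do to the barrier? The forecaster reasoned that the barrier would depend on how well the diene could push electron density toward the imine carbon. A methyl group on C5 should raise the diene's occupied frontier orbital and, the forecaster supposed, add density at C1, which is probably the wrong end, since that methyl adds density mainly at C7. A bromine atom on C5 should pull electrons inductively and give the diene less nucleophilic character. The forecaster expected the methyl member to have the lower barrier and guessed a figure for the gap.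

What follows is electronic energy at ωB97M-V/def2-TZVP on geometries from B3LYP-D3(BJ)/def2-SVP in the gas phase, with each barrier counted from the separated molecules, wherever nothing else is named. The blind forecast that the methyl member would have the lower barrier does not hold: the barrier in electronic energy above the separated molecules at ωB97M-V/def2-TZVP//B3LYP-D3(BJ)/def2-SVP in the gas phase for the bromo member, 23.6 kcal/mol, is lower than that for the methyl member, 27.2 kcal/mol. Set side by side, the barrier in electronic energy above the separated molecules at ωB97M-V/def2-TZVP//B3LYP-D3(BJ)/def2-SVP in the gas phase of the methyl member lies 3.6 kcal/mol above that of the bromo member. On the size of that gap, the blind forecast of 1.5 kcal/mol for the gap by which the methyl member would lie below the other, both barriers taken in electronic energy above the separated molecules at ωB97M-V/def2-TZVP//B3LYP-D3(BJ)/def2-SVP in the gas phase, came out 5.1 kcal/mol too large. Read at the level of the geometries, the barrier in electronic energy above the separated molecules at B3LYP-D3(BJ)/def2-SVP in the gas phase for the bromo member, 17.0 kcal/mol, is lower than that for the methyl member, 20.8 kcal/mol.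

What does each transition state look like at the bond beside the change? The varied group stands on C5, and C7-N3 is the bond that closes beside it. C7-N3 at the transition state of the methyl member, 1.86 Å, is longer than that bond at the transition state of the bromo member, 1.81 Å. The bond orders are of Wiberg's kind, in the IAO basis, at B3LYP-D3(BJ)/def2-SVP. On that scale, the share of its change in bond order that C7-N3 has made at the transition state of the bromo member, 56%, and that at the transition state of the methyl member, 53%, are about the same.

The other forming bond lies at the opposite end of the diene, where C1 meets the imine carbon C2. C1-C2 at the transition state of the methyl member, 2.52 Å, is shorter than that bond at the transition state of the bromo member, 2.74 Å, and the share of its change in bond order that C1-C2 has made at the transition state of the methyl member, 25%, is larger than that at the transition state of the bromo member, 18%.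

How do the two bonds of one member stand against each other? At the transition state of the bromo member, C7-N3 is further along than C1-C2, and at the transition state of the methyl member, C1-C2 is less advanced than C7-N3. Along the whole path, the transition state is early in both members.

Where does the step end? The bromo member comes to a reaction energy for the bromo member of -34.0 kcal/mol in electronic energy between the separate, relaxed molecules of the two sides at ωB97M-V/def2-TZVP//B3LYP-D3(BJ)/def2-SVP in the gas phase. The methyl member comes to a reaction energy for the methyl member of -33.0 kcal/mol in electronic energy between the separate, relaxed molecules of the two sides at ωB97M-V/def2-TZVP//B3LYP-D3(BJ)/def2-SVP in the gas phase.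

Does the C1-C2 distance at the transition state go along with the barrier here?

In this pair the lower barrier in electronic energy above the separated molecules at ωB97M-V/def2-TZVP//B3LYP-D3(BJ)/def2-SVP in the gas phase goes with the longer C1-C2 distance at the transition state.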